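How high is the barrier of this step, and how far does the number differ from one level of theory to another?

Begin with the bonds made and broken in `Clc1ccc(-c2ccc[n:1][c:4]2[N:9]=[N+:2]=[N-:6])cc1>>Clc1ccc(-c2ccc[n:1]3[n:6][n:2][n:9][c:4]23)cc1`. One bond forms, N1-N6, and it joins the ring nitrogen N1 to the end nitrogen N6 of the three-nitrogen chain on C4. No bond is drawn as breaking. The chain stays attached through C4-N9, and on the product side C4-N9 gains double-bond character. The reactant carries a formal plus on N2 and a formal minus on N6, and the product is drawn with no formal charges. Now count the new ring of the product: three chain nitrogens, one ring nitrogen and one ring carbon make five atoms, fused to the six-membered ring. The chlorophenyl group is drawn alike on both sides.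

As drawn, from left to right, this step is an azide-tetrazole ring closure.

The saddle point and the minima on both sides were optimised at B3LYP-D3(BJ)/def2-SVP, and every other level here is a single point on those geometries. That leaves three questions. How high is the saddle point above the reactant? How do the two ends of the step stand to each other? And what does each further level give for these two numbers?

The level is B3LYP-D3(BJ)/def2-SVP in the gas phase and the energies are given in electronic energy, unless something else is named; a barrier is counted from the reactant at its lowest located minimum. To close the ring, the reactant has to cross a barrier in electronic energy above the reactant at its lowest located minimum at B3LYP-D3(BJ)/def2-SVP in the gas phase that comes to 19.4 kcal/mol. Between the two ends of the step lies a reaction energy in electronic energy between the separate, relaxed molecules of the two sides at B3LYP-D3(BJ)/def2-SVP in the gas phase that comes to -1.4 kcal/mol.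

Now the single points, starting with the level nearest in name to the geometry's own. For the climb to the saddle point, the calculation gives a barrier in electronic energy above the reactant at its lowest located minimum at B3LYP/6-31G(d)//B3LYP-D3(BJ)/def2-SVP in the gas phase that comes to 17.6 kcal/mol. The two ends are separated by a reaction energy in electronic energy between the separate, relaxed molecules of the two sides at B3LYP/6-31G(d)//B3LYP-D3(BJ)/def2-SVP in the gas phase that comes to -3.9 kcal/mol. Going from B3LYP-D3(BJ)/def2-SVP to B3LYP/6-31G(d)//B3LYP-D3(BJ)/def2-SVP, in electronic energy in the gas phase, lowers the barrier, counted from the reactant at its lowest located minimum, by 1.8 kcal/mol.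

Keep that basis set and change the functional. The saddle point now stands at a barrier in electronic energy above the reactant at its lowest located minimum at M06-2X/6-31G(d)//B3LYP-D3(BJ)/def2-SVP in the gas phase that comes to 20.5 kcal/mol. For the ends of the step there is a reaction energy in electronic energy between the separate, relaxed molecules of the two sides at M06-2X/6-31G(d)//B3LYP-D3(BJ)/def2-SVP in the gas phase that comes to -6.9 kcal/mol. Going from B3LYP-D3(BJ)/def2-SVP to M06-2X/6-31G(d)//B3LYP-D3(BJ)/def2-SVP, in electronic energy in the gas phase, raises the barrier, counted from the reactant at its lowest located minimum, by 1.1 kcal/mol.

Return to the basis set of the geometry's own level and take a further functional. Ring closure here comes with a barrier in electronic energy above the reactant at its lowest located minimum at PBE0-D3(BJ)/def2-SVP//B3LYP-D3(BJ)/def2-SVP in the gas phase that comes to 19.8 kcal/mol. Its companion number is a reaction energy in electronic energy between the separate, relaxed molecules of the two sides at PBE0-D3(BJ)/def2-SVP//B3LYP-D3(BJ)/def2-SVP in the gas phase that comes to -5.7 kcal/mol. Going from B3LYP-D3(BJ)/def2-SVP to PBE0-D3(BJ)/def2-SVP//B3LYP-D3(BJ)/def2-SVP, in electronic energy in the gas phase, moves the barrier, counted from the reactant at its lowest located minimum, by 0.4 kcal/mol, which counts as about the same.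

The last level changes both functional and basis set. On the same structures, the calculation arrives at a barrier in electronic energy above the reactant at its lowest located minimum at ωB97M-V/def2-TZVP//B3LYP-D3(BJ)/def2-SVP in the gas phase that comes to 19.6 kcal/mol. The ends of the step stand at a reaction energy in electronic energy between the separate, relaxed molecules of the two sides at ωB97M-V/def2-TZVP//B3LYP-D3(BJ)/def2-SVP in the gas phase that comes to -5.9 kcal/mol. Going from B3LYP-D3(BJ)/def2-SVP to ωB97M-V/def2-TZVP//B3LYP-D3(BJ)/def2-SVP, in electronic energy in the gas phase, moves the barrier, counted from the reactant at its lowest located minimum, by 0.2 kcal/mol, which counts as about the same.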